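`[Pd+:5]<-1<-2(<-[P:1](CC[P:6]1(C)C)(C)C)([c:3]1c(cc(c(c1)Cl)OC)-n1c(=O)n(C)nn1)<-[CH:4](C(=O)OC)=[CH2:2]2`

A: Around Pd5 sit the phosphorus atoms P1 and P6, the ring carbon C3 of an aryl group, and the alkene carbons C4 and C2 of an acrylate ester, as this step draws them: `[Pd+:5]<-1<-2(<-[P:1](CC[P:6]1(C)C)(C)C)([c:3]1c(cc(c(c1)Cl)OC)-n1c(=O)n(C)nn1)<-[CH:4](C(=O)OC)=[CH2:2]2>>[Pd+:5]<-12<-3(<-[P:1](C)(C)CC[P:6]3(C)C)<-[c:3]3([cH]1c(Cl)c(cc3-n1nnn(c1=O)C)OC)[CH2:2][C@@H:4]2C(=O)OC`

B: Energies and geometries are those of a neural network potential named OrbMol v2.

A: What does the step do?

B: What happens here is the shift of an aryl carbon from cationic palladium to a bound alkene. In the drawing C3-C2 forms while Pd5-C2 breaks, Pd5-C3 loosens, C4-C2 drops from a double to a single bond and Pd5-C4 becomes a full single bond.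

A: How do I read the drawing around the metal?

B: An arrow in the drawing shows a ligand atom that lends electrons to the metal, and neighbouring carbons with arrows are held side-on as one unit. At the start Pd5 holds bis(dimethylphosphino)ethane. Its chain makes a five-membered ring with Pd5, and each phosphorus carries methyl groups.

A: The carbon beside C3 carries a five-membered ring of carbon and nitrogen atoms, which has a carbonyl group and a methyl on one nitrogen. The aryl ring also holds a chlorine and a methoxy group on adjacent carbons. C4 carries the methyl ester, and C2 is the end methylene.

B: What is the total charge, and is anything paired with it?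

A: The whole is a cation with one charge, treated without a counterion.

B: Which atoms stand across the metal from each other?

A: At the start C3 stands across Pd5 from P6, at the end C4 from P1, and no rearranged form was computed.

B: Does the alkene have to turn first?

A: At the start the alkene already lies in the plane of the other ligands, and the cost of turning it from an upright form is not counted.

B: Where does the aryl ring finish?

A: The ring that moved stays on Pd5 at the end, side-on through C3 and its neighbour.

B: How do C3 and C2 approach each other?

A: C3-C2 comes to 2.04 Å at the top of the barrier, against 2.65 Å in the starting form and 1.53 Å in the final form. At the top of the barrier C4-C2 stands at 1.42 Å; it is 1.36 Å in the starting form and 1.53 Å in the final form.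

B: What about the carbons on the metal?

A: Pd5-C3 is 2.07 Å in the starting form and 2.13 Å at the top of the barrier. Pd5-C2 measures 2.39 Å at the top of the barrier, against 2.35 Å in the starting form and 2.73 Å in the final form. Pd5-C4 is 2.16 Å at the top of the barrier and 2.09 Å in the final form.

B: And the phosphorus atoms?

A: Pd5-P6 moves from 2.37 Å in the starting form to 2.30 Å at the top of the barrier and to 2.25 Å in the final form. Pd5-P1 passes from 2.26 Å through 2.28 Å at the top of the barrier to 2.36 Å. In the starting form the angle P6-Pd5-P1 is 85°, at the top of the barrier 85°, in the final form 86°.

B: OrbMol v2 imitates ωB97M-V/def2-TZVPD, and a small network taught at that level on like steps corrected its electronic energies.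

A: What does the climb cost?

B: The scale is gas-phase electronic energy, from the first minimum, save where noted.

A: The path crosses a saddle point 7.1 kcal/mol above the start in electronic energy.

B: The path began from one initial conformer.

A: And in free energy?

B: The step takes 6.7 kcal/mol as the free energy of activation at 298 K and one atmosphere (Grimme's treatment of low modes).

A: Thermal terms were taken from the potential without the correction.

B: Where does the step finish?

A: Counted from the start, the final form is 16.4 kcal/mol lower in electronic energy. In free energy at 298 K the end lies at -14.9 kcal/mol against the start.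

B: The final complex faces an activation barrier of 23.5 kcal/mol in electronic energy for the way back.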